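The forecaster reasoned that this would be a formyl shift on a three-membered ring that opens in the same act. I keep that thought and read the structures for myself.

The reactant is `C[C:4]1(C)[C@H:8](O)[C@H:5]1[CH:6]=O`. C4, C5 and C8 make the three-membered ring. C4 bears two methyl groups. C8 bears the hydroxyl group. C5 bears the formyl carbon C6. The product is `C[C:4](C)([CH:6]=O)/[CH:5]=[CH:8]/O`. There the ring is gone. C4-C6 forms. C4-C8 breaks. C5-C6 breaks. C8-C5 rises to a double bond. The four reacting atoms C4, C6, C5 and C8 form a ring of four at the saddle point.

Now the forecaster's reasoning, step by step. The forecaster argued that the hydroxyl oxygen would steady C8 as C4-C8 lengthens. It reasoned that the two methyl groups would help C4 carry a shortage of electrons between the old bond and the new one. The forecaster thought that a formyl carbon would suit the bridging role. Even so, the forecaster judged the shift of a carbon group on an opening ring to be a demanding motion, and it expected a cost to go with that. The forecaster pictured C6 roughly evenly placed over C4 and C5, with the old bond expected to be stretched and the new one expected to be somewhat the longer of the two. The forecaster assumed an energy release overall, and it reasoned that much bond reorganisation should come before the enol pays anything back. The transition state was therefore expected to be central.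

I turn to the geometry. The saddle point shows C4-C6 at 1.82 Å and C4-C8 at 2.32 Å and C5-C6 at 1.49 Å at the transition state. I set the two ring-side distances against each other: C4-C8 at the transition state, 2.32 Å, is longer than C5-C6, 1.49 Å.

Next I want the bonding at that one picture. A word on terms: by bond order is meant the Wiberg bond order in the IAO basis, by charge the IAO charge, at B3LYP-D3(BJ)/def2-SVP on the data set's geometries. The calculation gives a C4-C6 bond order of 0.54 at the transition state and a C5-C6 bond order of 0.91. For the ring bond it gives a C4-C8 bond order of 0.34, and for the coming double bond a C8-C5 bond order of 1.24. On the share of change: C4-C6 stands at 56% of its change in bond order, and C5-C6 stands at 16% of its change in bond order. The ring bond has its own figure: C4-C8 stands at 66% of its change in bond order. On the migrating carbon's two bonds: at the transition state, C5-C6 is less advanced than C4-C6. Over all three: the three forming and breaking bonds have made 46% of their change in bond order on average at the transition state. The calculation also gives a synchronicity of 0.67 at the transition state.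

Now I need energies. The convention: energies are given in electronic energy at B3LYP-D3/TZVP in the gas phase, unless something else is named, and a barrier is counted from the reactant as the data set optimised it on its own. The RGD1 data set gives the energies, at B3LYP-D3/TZVP; ours, on the set's geometries, are the bond orders and charges, at B3LYP-D3(BJ)/def2-SVP; the set assigned the saddle point to this reaction with a trained classifier, and it reports no path followed from it at a DFT level. The calculation gives a 63.8 kcal/mol barrier in electronic energy at B3LYP-D3/TZVP in the gas phase (above the reactant as the data set optimised it on its own). Between the two sides it gives a reaction energy of -4.7 kcal/mol in electronic energy at B3LYP-D3/TZVP in the gas phase (between the molecules of the two sides, each as the data set optimised it on its own). For the way back it gives a reverse barrier in electronic energy at B3LYP-D3/TZVP in the gas phase (above the product as the data set optimised it on its own) that comes to 68.6 kcal/mol.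

I go through the verdicts one at a time. On the position of the saddle point: the blind forecast that the transition state would be central holds: the saddle point is central. On the new bond: the blind forecast of 2.05 Å for C4-C6 at the transition state was 0.23 Å too long. On the old bond of the formyl carbon: the forecast of 1.95 Å for C5-C6 was 0.46 Å too long. On the barrier: the blind forecast of 36.0 kcal/mol for the barrier in electronic energy at B3LYP-D3/TZVP in the gas phase (above the reactant as the data set optimised it on its own) was 27.8 kcal/mol too low.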